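Start with what the forecaster could see, and what not. It had the drawn reaction, `N[N:4]([CH:8]=O)[C:6](=O)O>>O=[CH:6]O.N[N:4]=[C:8]=O`, the list of bonds that change, the method and the medium. It saw no energy, no length and no bond order from the calculation. You are in the same position for the next few minutes.

What do the structures tell you? In the reactant `N[N:4]([CH:8]=O)[C:6](=O)O` the nitrogen N4 carries three groups: an amino group, a formyl group at C8 and a carboxylic acid group at C6. The formyl hydrogen H8 sits on C8. In the products the former H8 is found on C6, in `O=[CH:6]O`, and N4 keeps C8, in `N[N:4]=[C:8]=O`. So C8-H8 breaks, C6-H8 forms and N4-C6 breaks. In the drawn structures N4-C8 rises to a double bond. The reacting atoms H8, C8, N4 and C6 close a ring of four atoms at the transition state.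

How did the forecaster argue from there? The forecaster reasoned that a hydrogen bridging two carbons held close by one nitrogen would have poor orbital alignment. It reasoned that the ring of four atoms should be costly to form. It thought that the conjugation of both carbonyl groups would be disturbed on the way. On the other side of the ledger, the forecaster held that C8 should give up its hydrogen readily, since the lone pair on N4 would support the growing cumulated system. It expected the product to be a good sink, so it guessed a barrier somewhat under that of the worst shifts of this kind. For the geometry, the forecaster pictured the hydrogen transfer going in front and the cleavage at nitrogen coming after. It therefore expected C8-H8 to be clearly stretched and N4-C6 to be elongated but still held. The transition state as a whole should, in the forecaster's view, be central.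

Now the calculation, geometry before energy. The saddle point has C6-H8 at 1.26 Å and C8-H8 at 1.71 Å and N4-C6 at 1.68 Å at the transition state. For reference, the starting structure has C8-H8 measuring 1.11 Å at the reactant end of the path and N4-C6 measuring 1.40 Å. Where is the hydrogen, then? C8-H8 at the transition state, 1.71 Å, is longer than C6-H8, 1.26 Å.

How far has each bond gone? A word on the measure: the bond orders are of Wiberg's kind, in the IAO basis and the charges are IAO charges, at B3LYP-D3(BJ)/def2-SVP. On that measure C8-H8 has made 79% of its change in bond order at the transition state, and C6-H8 has made 69% of its change in bond order. For the bond to nitrogen, N4-C6 has made 47% of its change in bond order. The calculation also finds that C8-H8 is further along than N4-C6 at the transition state. Over the whole event, the three forming and breaking bonds have made 65% of their change in bond order on average at the transition state. As for the course of the path, along the path the bonds change in one stage.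

What does H8 carry while it crosses? The calculation gives H8 with a charge of 0.12 e at the reactant end of the path and then H8 with a charge of 0.01 e at the transition state. The carbon it leaves goes from C8 with a charge of 0.31 e at the reactant end of the path to C8 with a charge of 0.52 e at the transition state.

Now you need an energy, and with it a convention: barriers are counted from the minimum at the reactant end of the path; unless something else is named they are given in electronic energy, in the gas phase, at ωB97M-V/def2-TZVP//B3LYP-D3(BJ)/def2-SVP. How high is the saddle point? The calculation gives a barrier of 78.4 kcal/mol in electronic energy above the minimum at the reactant end of the path at ωB97M-V/def2-TZVP//B3LYP-D3(BJ)/def2-SVP in the gas phase. Does the figure depend on the functional? The calculation finds that on this one geometry the barrier in electronic energy above the minimum at the reactant end of the path in the gas phase comes to 78.0 kcal/mol at B3LYP-D3(BJ)/def2-SVP, 80.5 kcal/mol at M06-2X/def2-TZVP and 78.4 kcal/mol at ωB97M-V/def2-TZVP. And the products as a sink? The calculation gives a reaction energy of 22.6 kcal/mol in electronic energy between the minima at the two ends of the path at ωB97M-V/def2-TZVP//B3LYP-D3(BJ)/def2-SVP in the gas phase. That is uphill, so in electronic energy at this level the guess that the product would be a good sink does not hold.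

That leaves the guesses, one at a time. On the height: the blind forecast of 50.0 kcal/mol for the barrier in electronic energy above the minimum at the reactant end of the path at ωB97M-V/def2-TZVP//B3LYP-D3(BJ)/def2-SVP in the gas phase came out 28.4 kcal/mol too low. On the formyl bond to hydrogen: the blind forecast of 1.38 Å for C8-H8 at the transition state came out 0.33 Å too short. On the bond from nitrogen to the acid carbon: the forecast of 1.85 Å for N4-C6 came out 0.17 Å too long. On the place of the saddle point along the path: the blind forecast that the transition state would be central does not hold: this is a late transition state.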